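The drawing to work from is `COC(=O)C[N+:2](=[CH2:1])[O-:8].C1C[CH:3]=[CH:7]O1>>COC(=O)C[N:2]1[CH2:1][C@@H:7]2OCC[C@@H:3]2[O:8]1`. In the left partner, N2 carries the methylene end C1, the oxygen O8 and a methylene that leads on to the methyl ester group. N2 has the formal plus charge and O8 the formal minus charge. In the other partner, the double bond C7-C3 stands in a five-membered ring: C7 is bonded to the ring oxygen and C3 to a ring methylene. The step drawn here, read from left to right, is a 1,3-dipolar cycloaddition of a nitrone to an alkene.

On the drawing, C1-C7 forms and O8-C3 forms. C1-N2 drops to a single bond, and C7-C3 drops to a single bond. A new five-membered ring closes through N2 and O8, and it shares C7 and C3 with the old ring.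

The saddle point and the minima on both sides were optimised at B3LYP-D3(BJ)/def2-SVP, and every other level here is a single point on those structures. At that saddle point the reacting atoms form a ring of five atoms, and the arrangement is exo: the rest of the alkene's ring, which holds C7 and C3, points away from N2.

A chemist planning this reaction has three plain questions. How high is the barrier at the level of the geometry? What does each other level do to that number on the same structures? What reaction energy does each level give?

Unless the sentence names something else, read every energy as electronic energy at B3LYP-D3(BJ)/def2-SVP in the gas phase and every barrier as measured from the separated molecules. Take the first single-point level: set against B3LYP-D3(BJ)/def2-SVP, ωB97X-D/6-311+G(d,p)//B3LYP-D3(BJ)/def2-SVP raises the barrier, counted from the separated molecules, by 6.3 kcal/mol; both barriers are in electronic energy in the gas phase. For the second single-point level, set against B3LYP-D3(BJ)/def2-SVP, ωB97X-D/def2-TZVP//B3LYP-D3(BJ)/def2-SVP raises the barrier, counted from the separated molecules, by 8.3 kcal/mol; both barriers are in electronic energy in the gas phase.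

Now the barriers themselves. With the saddle point and the minima on both sides kept as optimised at B3LYP-D3(BJ)/def2-SVP, the barrier in electronic energy above the separated molecules in the gas phase comes to 5.9 kcal/mol at B3LYP-D3(BJ)/def2-SVP, 12.2 kcal/mol at ωB97X-D/6-311+G(d,p) and 14.2 kcal/mol at ωB97X-D/def2-TZVP.

The two sides of the arrow come last. For the product against the starting pair, the calculation has a reaction energy that comes to -37.4 kcal/mol in electronic energy between the separate, relaxed molecules of the two sides at B3LYP-D3(BJ)/def2-SVP in the gas phase. The same structures give a reaction energy that comes to -38.6 kcal/mol in electronic energy between the separate, relaxed molecules of the two sides at ωB97X-D/6-311+G(d,p)//B3LYP-D3(BJ)/def2-SVP in the gas phase. Next to these stands a reaction energy that comes to -36.6 kcal/mol in electronic energy between the separate, relaxed molecules of the two sides at ωB97X-D/def2-TZVP//B3LYP-D3(BJ)/def2-SVP in the gas phase.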